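`C/[CH:6]=[CH:1]\[N:9]=[CH:2]\C`

Student: What does a hydroxy group on C1 do to the barrier of this ring closure?

Let us read the two drawings. The hydrogen member is `C/[CH:6]=[CH:1]\[N:9]=[CH:2]\C>>C[CH:6]1[CH:1]=[N:9][CH:2]1C`, and the hydroxy member is `C/[CH:2]=[N:9]/[C:1](O)=[CH:6]\C>>C[CH:2]1[N:9]=[C:1](O)[CH:6]1C`. In both reactants four atoms stand in a chain, C6, C1, N9 and C2, with a double bond drawn from C6 to C1 and another from N9 to C2. C2 and C6 are the chain ends, each carrying a methyl group and a hydrogen. In the product C2-C6 is a new bond that closes a four-membered ring. C1-C6 drops to a single bond, C1-N9 rises to a double bond, and C2-N9 drops to a single bond. The one thing that varies is the group on C1. C1 is an inner atom of the chain, bonded to C6 and to N9; it sits next to an atom that gains the new bond and takes no part in that bond itself.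

From the structures alone, a forecaster expected the following. The forecaster reasoned that the oxygen lone pair of the open hydroxy reactant would spread over the whole chain (a mistake, since by resonance it reaches the C1-C6 double bond but not C2-N9) and would stabilise the open form. The forecaster thought that at the twisted saddle point this donation would be confined to the developing C1-N9 double bond, so that part of the stabilisation would be lost. The forecaster judged that the effect should be small, since the oxygen was thought to keep helping the saddle point to a degree. It therefore expected the hydrogen member to have the lower barrier, with a small gap to the other.

To compare energies we need a convention: the level is B3LYP-D3/TZVP in the gas phase and the energies are given in electronic energy, unless something else is named; a barrier is counted from the reactant as the data set optimised it on its own. The energies are the RGD1 data set's own, at B3LYP-D3/TZVP; the set assigned each saddle point to its reaction with a trained classifier and reports no path followed from any of them at a DFT level; bond orders and charges are ours, at B3LYP-D3(BJ)/def2-SVP on the data set's geometries. On which member lies below the other: the blind forecast that the hydrogen member would have the lower barrier does not hold: the barrier in electronic energy at B3LYP-D3/TZVP in the gas phase (above the reactant as the data set optimised it on its own) for the hydroxy member, 38.6 kcal/mol, is lower than that for the hydrogen member, 47.8 kcal/mol. As for the size of the gap, the blind forecast of 2.0 kcal/mol for the gap by which the hydrogen member would lie below the other, both barriers taken in electronic energy at B3LYP-D3/TZVP in the gas phase (above the reactant as the data set optimised it on its own), came out 11.2 kcal/mol too large. Set side by side, the barrier in electronic energy at B3LYP-D3/TZVP in the gas phase (above the reactant as the data set optimised it on its own) of the hydroxy member lies 9.2 kcal/mol below that of the hydrogen member.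

Now look at each saddle point, where the reacting atoms form a ring of four atoms. The bond to ask about is C2-C6, the one that closes the ring. A word on the yardstick: bond orders are Wiberg bond orders in the IAO basis, at B3LYP-D3(BJ)/def2-SVP on the data set's geometries. On its share of change, the share of its change in bond order that C2-C6 has made at the transition state of the hydrogen member, 57%, and that at the transition state of the hydroxy member, 53%, are about the same. For the position of the saddle point, the calculation finds that the transition state is central in both members. Turning to the two sides of each step, the reaction energy in electronic energy at B3LYP-D3/TZVP in the gas phase (between the molecules of the two sides, each as the data set optimised it on its own) for the hydroxy member, 2.5 kcal/mol, is lower than that for the hydrogen member, 14.5 kcal/mol. In the optimised geometries, C2-C6 at the transition state of the hydrogen member, 2.14 Å, is shorter than that bond at the transition state of the hydroxy member, 2.20 Å.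

Does the C2-C6 distance go along with the barrier in this pair?

In this pair the lower barrier in electronic energy at B3LYP-D3/TZVP in the gas phase goes with the longer C2-C6 distance at the transition state.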